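What barrier, what length of the breaking bond and what kind of transition state belong to the step `C[C:7]1=[C:6](C)[C@@H:3](Br)[C:2]1=O>>C[C:7](/[C:6](C)=[CH:3]\Br)=[C:2]=O`?

The forecaster pictured the whole event as a stretch of C2-C3 coupled to a twisting of the groups on C3.

The drawn reactant has a ring of four atoms. C2 carries the carbonyl oxygen, C3 carries the bromine and a hydrogen, and C6 and C7 each carry a methyl group. Read from the two structures, C2-C3 breaks, C7-C6 drops to a single bond, C2-C7 rises to a double bond and C6-C3 rises to a double bond. One bond breaks and no new bond forms between atoms that were apart. The bromine stays on C3 and the oxygen stays on C2.

The step drawn here, read from left to right, is an electrocyclic ring opening of a cyclobutenone to a vinylketene.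

The forecaster reasoned that the bromine would be the decisive group for the barrier. It mistakenly expected the bromine to rotate outward, away from the forming ketene, though the drawn Z product, with the bromine cis to C7, requires inward rotation. It argued that inward rotation would push the filled lone pairs into the bonding region at C2. It thought that outward rotation would let those lone pairs mix favourably with the breaking bond. The methyl groups on C6 and C7 were thought to be spectators. The forecaster assumed a base value for an unsubstituted cyclobutenone and expected the bromine to lower it.

The forecaster judged that ketene formation from a cyclobutenone should be mildly uphill or close to thermoneutral. It concluded that the transition state should sit midway along the coordinate. The forecaster reasoned that C2-C3 would stand between a ring bond and a broken bond at that point. It expected the new pi system to be formed to a matching degree.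

The calculation comes next. For the energies below, barriers are counted from the minimum at the reactant end of the path; unless something else is named they are given in electronic energy, in the gas phase, at ωB97M-V/def2-TZVP//B3LYP-D3(BJ)/def2-SVP. On the form of the path, the path has a single stage. The saddle point between the two ends has a single imaginary frequency of 540i cm-1.

How high is that saddle point? With the saddle point and the minima on both sides kept as optimised at B3LYP-D3(BJ)/def2-SVP, the barrier in electronic energy above the minimum at the reactant end of the path in the gas phase comes to 35.1 kcal/mol at B3LYP-D3(BJ)/def2-SVP, 35.6 kcal/mol at B3LYP-D3(BJ)/6-31G(d), 37.0 kcal/mol at PBE0-D3(BJ)/def2-TZVP, 40.1 kcal/mol at ωB97X-D/def2-SVP and 37.6 kcal/mol at ωB97M-V/def2-TZVP. The blind forecast of 27.0 kcal/mol for the barrier in electronic energy above the minimum at the reactant end of the path at ωB97M-V/def2-TZVP//B3LYP-D3(BJ)/def2-SVP in the gas phase came out 10.6 kcal/mol too low.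

The other end of the path comes next, and the step as drawn has a reaction energy in electronic energy between the minima at the two ends of the path at ωB97M-V/def2-TZVP//B3LYP-D3(BJ)/def2-SVP in the gas phase that comes to 8.5 kcal/mol.

What of the breaking bond? The optimised structures have C2-C3 measuring 1.56 Å at the reactant end of the path and C2-C3 measuring 2.19 Å at the transition state. The forecast of 2.08 Å for C2-C3 came out 0.11 Å too short, which counts as a hit.

How far have the atoms and bonds moved at the saddle point? Bond orders are Wiberg bond orders in the IAO basis and charges are IAO charges, at B3LYP-D3(BJ)/def2-SVP. The carbonyl carbon carries 0.37 e on C2 at the reactant end of the path and 0.41 e on C2 at the transition state. The bromine-bearing carbon carries -0.20 e on C3 at the reactant end of the path and -0.31 e on C3 at the transition state. The same structure has C2-C3 with a bond order of 0.37, C2-C7 with a bond order of 1.33 and C6-C3 with a bond order of 1.35, with C7-C6 with a bond order of 1.33 beside them. C2-C3 has made 64% of its change in bond order. Turning to the place of the saddle point along the path, the blind forecast that the transition state would be central does not hold: this is a late transition state.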